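Problem as set: take the reaction `C/C(=C/[C:5](C)=[O:2])[CH:6](N)[NH2:4]>>[H]/[N:4]=[C:6](N)\C(C)=C/[CH:5](C)[OH:2]`, in which one molecule rearranges into one product molecule. How high is the barrier, and what is the reaction energy? On the convention: barriers are counted from the reactant as the data set optimised it on its own; unless something else is named they are given in electronic energy, in the gas phase, at B3LYP-D3/TZVP. The energies are the RGD1 data set's own, at B3LYP-D3/TZVP; the set assigned the saddle point to this reaction with a trained classifier and reports no path followed from it at a DFT level; bond orders and charges are ours, at B3LYP-D3(BJ)/def2-SVP on the data set's geometries.

Solution, beginning with the drawn structures. In the reactant C6 is a saturated carbon that carries two amino groups and H6; one of these nitrogens is N4, which carries H4. C5 is the ketone carbon, doubly bonded to O2, and it is tied to C6 through the carbon-carbon double bond that lies between them. In the product the former H6 is bonded to C5 and the former H4 to O2. That makes four changes to hydrogen. C5-H6 forms and O2-H4 forms. C6-H6 breaks and N4-H4 breaks. Beside them, C6-N4 rises to a double bond and C5-O2 drops to a single bond. Two hydrogens change hands inside one molecule, and the reacting atoms C6, N4, H4, O2, C5 and H6 form a ring of six atoms at the saddle point.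

What would one guess from the structures alone? The forecaster reasoned that the second amino group on C6 should ease the electron deficiency building up at C6. It thought that breaking a bond from hydrogen to a saturated carbon would be costly, and that bending the carbonyl group to receive H6 on carbon would add to the cost. The forecaster expected the transfer of H4 from nitrogen to oxygen to be the cheap motion and the more advanced one. The transfer of H6 from carbon to carbon was expected to stay near the middle of its change. The forecaster therefore expected C5-H6 still long, and it expected N4-H4 only moderately stretched.

Now the height of the climb. The calculation gives a barrier of 41.1 kcal/mol in electronic energy at B3LYP-D3/TZVP in the gas phase (above the reactant as the data set optimised it on its own). On the barrier: the blind forecast of 33.0 kcal/mol for the barrier in electronic energy at B3LYP-D3/TZVP in the gas phase (above the reactant as the data set optimised it on its own) was 8.1 kcal/mol too low.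

Next question: where do the two hydrogens sit at the saddle point? The calculation gives 1.28 Å for C5-H6 and 1.79 Å for O2-H4 and 1.58 Å for C6-H6 and 1.05 Å for N4-H4 at the transition state. On the new bond to carbon: the forecast of 1.42 Å for C5-H6 was 0.14 Å too long, which counts as a hit. On the bond from nitrogen to hydrogen: the forecast of 1.22 Å for N4-H4 was 0.17 Å too long.

How far has each bond changed? A note on definitions, to keep for later: the bond orders are of Wiberg's kind, in the IAO basis and the charges are IAO charges, at B3LYP-D3(BJ)/def2-SVP on the data set's geometries. For the pair around H6: C5-H6 has made 62% of its change in bond order at the transition state, and C6-H6 has made 67% of its change in bond order. For the pair around H4: O2-H4 has made 11% of its change in bond order, and N4-H4 has made 13% of its change in bond order. Set side by side: at the transition state, O2-H4 is less advanced than C5-H6, and C6-H6 is further along than N4-H4 at the transition state. The forecaster's guess that the transfer of H4 would be the more advanced one did not hold. The two skeleton bonds appear as C6-N4 with a bond order of 1.25 at the transition state and C5-O2 with a bond order of 1.34. As one figure for the evenness of the whole change, the calculation gives a synchronicity of 0.55 at the transition state. What charge does the carbon-bound hydrogen carry there? The calculation shows H6 with a charge of 0.03 e at the transition state, next to H4 with a charge of 0.28 e.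

Last, the balance between the two sides. The calculation gives a 0.8 kcal/mol reaction energy in electronic energy at B3LYP-D3/TZVP in the gas phase (between the molecules of the two sides, each as the data set optimised it on its own). For the way back it gives a reverse barrier of 40.3 kcal/mol in electronic energy at B3LYP-D3/TZVP in the gas phase (above the product as the data set optimised it on its own).

Answer: a barrier of 41.1 kcal/mol in electronic energy at B3LYP-D3/TZVP in the gas phase (above the reactant as the data set optimised it on its own); a reaction energy of 0.8 kcal/mol in electronic energy at B3LYP-D3/TZVP in the gas phase (between the molecules of the two sides, each as the data set optimised it on its own).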